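`C[C@H]1[C@H](C=O)[C@@H:3]2[C:5](=O)[O:6][C@H:2]1[CH:9]=[CH:4]2`

C3-C5 and C2-O6 are the two bonds that have to break here, and the reaction as drawn is `C[C@H]1[C@H](C=O)[C@@H:3]2[C:5](=O)[O:6][C@H:2]1[CH:9]=[CH:4]2>>O=[C:5]=[O:6].C[C@H]1[C@H](C=O)[CH:3]=[CH:4][CH:9]=[CH:2]1`. The step drawn here, read from left to right, is a retro-Diels-Alder loss of carbon dioxide from the bicyclic adduct of a 2-pyrone and an alkene. The starting material is a bicyclic molecule with three two-atom bridges between the bridgehead carbons C3 and C2. One bridge is the cyclic ester, C5 and O6, with its carbonyl on C5. The second is the alkene, C4 and C9, with C4 bonded to C3 and C9 bonded to C2. The third is a saturated pair of carbons: the one on C3 carries a formyl group, and the one on C2 carries a methyl group. Each bridgehead also carries one hydrogen. The product side has two separate molecules. One is carbon dioxide, made up of C5, O6 and the carbonyl oxygen. The other is a cyclohexadiene, a six-membered carbon ring. Its four alkene carbons are C3, C4, C9 and C2, and the third bridge supplies its two saturated carbons. In that ring, C3-C4 rises to a double bond, C9-C2 rises to a double bond, and C4-C9 drops to a single bond. In the carbon dioxide, O6-C5 rises to a double bond. The comparison is of electronic energies in the gas phase; the geometries come from B3LYP-D3(BJ)/def2-SVP and stay the same at both levels; each reaction energy is taken between the separate, relaxed molecules of the two sides. At M06-2X/def2-TZVP this step's reaction energy is -4.1 kcal/mol; at ωB97M-V/def2-TZVP it is -2.5 kcal/mol; that is a shift of +1.6 kcal/mol. In this class, with 384 steps counted, shifts run from +1.4 kcal/mol to +2.4 kcal/mol in eight cases of ten, with a median of +1.8 kcal/mol; among those counted, this step lies inside that span. For a further step in this class, the class's rule gives its reaction energy at ωB97M-V/def2-TZVP as the one at M06-2X/def2-TZVP plus 1.8 kcal/mol, usually to within 0.6 kcal/mol (how far the span above reaches from its median); what the margin covers is the shift's spread among the counted steps, not the error of either level. Applied to this step, the rule turns -4.1 kcal/mol into -2.3 kcal/mol (plus 1.8 kcal/mol); the calculation at ωB97M-V/def2-TZVP has -2.5 kcal/mol, 0.2 kcal/mol away, inside the margin.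

How often such an estimate holds was counted on some computed cases of the class; for further cases it may hold less often.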